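On the board we write the first reaction, `[NH:9]=[CH2:5].[H]/N=[C:7](/C(=O)O)[NH:11]C>>[H]/N=[C:7](/C(=O)O)[NH:9][CH2:5][NH:11]C`, and next to it the second reaction, `C[CH:3]=[CH2:6].NC(=O)C[CH:8]=O>>C[CH:3]([C:8](=O)CC(N)=O)[CH3:6]`. How far apart do the barriers lie for the imine that slips into the carbon-nitrogen bond of an amidine and for the aldehyde whose carbon-hydrogen bond adds across propene, in electronic energy and in free energy alike?

We begin at the left of the first reaction. The small molecule is an imine, `[NH:9]=[CH2:5]`: a methylene end, C5, double-bonded to N9, and N9 carries one hydrogen. Its partner is an amidine, `[H]/N=[C:7](/C(=O)O)[NH:11]C`, and we read that drawing outward from C7. C7 has a double bond to an unlabelled nitrogen with a hydrogen on it, a carboxylic acid group, and a single bond to N11. N11 carries a hydrogen and a methyl group.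

Now we mark the changes. C5-N11 forms. N9-C7 forms. N11-C7 breaks, and it is the one bond that breaks here. C5-N9 drops to a single bond. At the right of the arrow stands `[H]/N=[C:7](/C(=O)O)[NH:9][CH2:5][NH:11]C`, and we walk along it atom by atom. C7 has kept its carboxylic acid group and its double bond to the unlabelled nitrogen, and its single bond to nitrogen now runs to N9. The methylene carbon C5 stands between N9 and N11, and N11 still bears its methyl group. What is there at the end that was absent at the start is a chain of nitrogen, carbon and nitrogen hanging on the amidine carbon: the imine has been threaded into the old carbon-nitrogen bond. Every hydrogen stays on the atom that bore it at the start, on the methyl group, on C5, on the nitrogens and on the oxygen of the acid. At the transition state these reacting atoms form a ring of four atoms.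

Now the second reaction. The alkene is propene, `C[CH:3]=[CH2:6]`: C3 bears a methyl group and one hydrogen, and it is double-bonded to the terminal carbon C6. Its partner is an aldehyde, `NC(=O)C[CH:8]=O`: C8 bears a double-bonded oxygen and H8, and a methylene group links C8 to a primary amide group.

We mark the changes here too. C6-H8 forms. C3-C8 forms. C8-H8 breaks. C3-C6 drops to a single bond. The product is `C[CH:3]([C:8](=O)CC(N)=O)[CH3:6]`. Reading along it, the former H8 now sits on C6, and C8 stands between C3 and the methylene group, a ketone carbon with its oxygen in place. The amide group is untouched. C3 ends with two methyl groups, its old one and the one made from C6 and H8. The aldehyde has become a ketone, and the alkene has become a saturated branch. At the transition state the reacting atoms of this reaction also form a ring of four atoms.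

Now we lay the two drawings next to each other. In each reaction a double bond ends as a single bond, each end of it takes a new neighbour, two bonds form and one breaks. The reacting atoms are another matter: two carbons and two nitrogens in the first reaction, three carbons and a hydrogen in the second. The groups around them differ as well, with a carboxylic acid and an amidine unit in one drawing, a primary amide and a carbonyl group in the other. The first reaction ends with the amidine unit rebuilt around a new nitrogen, the second with a new carbon-carbon bond at the carbonyl carbon.

We circle the atoms at the bonds that change, and one or more of the bonds that form or break in the second reaction end at a hydrogen atom, in the first reaction none does; both start from two molecules and end as one; the two are paired because their electronic barriers lie within 5.0 kcal/mol, their heavy atoms within three, they share no molecule and are not of one class.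

Each barrier is counted from the separated molecules; all stand at ωB97M-V/def2-TZVP on geometries from B3LYP-D3(BJ)/def2-SVP in the gas phase. A frequency calculation at B3LYP-D3(BJ)/def2-SVP gives the zero-point and thermal terms; the temperature is 298.15 K.

From electronic energy to free energy, the first reaction's barrier in kcal/mol reads 46.6 (electronic energy), 48.8 (zero-point energy added), 47.4 (enthalpy), 61.7 (free energy, harmonic, 1 atm), 59.5 (free energy, low modes after Grimme, 1 M).

From electronic energy to free energy, the second reaction's barrier in kcal/mol reads 47.6 (electronic energy), 48.3 (zero-point energy added), 47.3 (enthalpy), 61.2 (free energy, harmonic, 1 atm), 59.4 (free energy, low modes after Grimme, 1 M).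

At 298.15 K a move of the standard state from 1 atm to 1 M takes 1.9 kcal/mol (RT ln 24.46) off both free-energy barriers: two molecules become one saddle point in each reaction. What is left of the last step once the standard state is set aside, -0.3 in the first reaction and +0.1 kcal/mol in the second, is the low modes' treatment after Grimme.

In electronic energy and in free energy (low modes after Grimme, 1 M) alike the two barriers lie within 1.0 kcal/mol of each other. Zero-point energy changes the first reaction's barrier less the second's by +1.5, the step to enthalpy by -0.4, the step to free energy by +0.4 and the last step by -0.4 kcal/mol: +1.1 kcal/mol in all, from -1.0 kcal/mol in electronic energy to +0.1 kcal/mol in free energy (low modes after Grimme, 1 M); a plus raises the first reaction's barrier against the second's. Of the four steps zero-point energy moves the gap most; that step leads in 57 of every 100 pairs of this kind (a hydrogen at the changing bonds in one reaction alone; both from two molecules to one) chosen as this one is, computed alike, in which one step leads at all. Zero-point energy shifts the second reaction's barrier by +0.7 and the first reaction's by +2.2 kcal/mol; the lower of the two steps is the second reaction's.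

C8-H8, the bond that breaks in the second reaction, sits at the aldehyde end of the chain, on the carbon that carries the double-bonded oxygen. The drawings show nine bonds to hydrogen at the start of the first reaction and eleven at the start of the second. The first reaction has nine modes above 2,500 cm-1 in the two separate molecules and nine at the saddle point; the second has eleven and ten; in both the first count equals the number of bonds to hydrogen atoms; C8-H8, the one bond to hydrogen that breaks in the second reaction, stands beside one such mode that is missing at its saddle point; the first reaction has no bond to hydrogen that breaks and keeps every such mode.

Of the two zero-point steps the modes above 2,500 cm-1 give 0.0 in the first reaction and -4.0 kcal/mol in the second, the lower in the second reaction; all other modes together give +2.2 in the first and +4.7 kcal/mol in the second. In the second reaction all other modes together give more than the modes above 2,500 cm-1 take. The zero-point step is the lower where a hydrogen is among the atoms whose bonds form or break, as in 67 of 100 pairs of this kind; here every pair of the kind is counted, whichever step leads, and only the two zero-point steps are compared.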